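`Br[c:4]1[n:10][n:9][cH:6][n:2][n:3]1.CO[C:5]#[CH:7]>>CO[C:5]1=[CH:7][C@:4]2(Br)[N:10]=[N:9][C@H:6]1[N:2]=[N:3]2`

`Clc1ccccc1-[c:4]1[n:10][n:9][cH:6][n:2][n:3]1.CO[C:5]#[CH:7]>>CO[C:5]1=[CH:7][C@:4]2(c3ccccc3Cl)[N:10]=[N:9][C@H:6]1[N:2]=[N:3]2`

Each of the two reactions drawn here, read from left to right, is a Diels-Alder reaction of an azine with an alkyne.

One group separates the two structures: C4 of the azine carries a bromine atom in the bromo member and a 2-chlorophenyl group, attached through a ring carbon, in the 2-chlorophenyl member. Each azine is a six-membered ring of four nitrogen atoms and two carbon atoms. In the labelled drawing the ring atoms run C4, N10, N9, C6, N2, N3, and C6 carries a hydrogen atom in both members. The alkyne partner is the same molecule in both reactions, with a methoxy group on C5 and a hydrogen atom on C7.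

Two new bonds form: C4-C7 and C6-C5. The alkyne spans the azine across its two ring carbons, and the drawing marks no bond that breaks. C7-C5, a triple bond in the alkyne, drops to a double bond. Within the azine ring, C4-N3, C4-N10, N2-C6 and N9-C6 each drops to a single bond, while N3-N2 and N10-N9 each rises to a double bond. The varied group stands directly on C4, an atom that gains a bond.

Each product is a bicyclic adduct in which C4 and C6 are the bridgeheads, linked by three two-atom bridges: N10-N9, N3-N2 and C7-C5. All four nitrogen atoms remain in the product, C4 keeps its bromine atom or 2-chlorophenyl group, and C6 keeps its hydrogen atom.

Either member's barrier starts from the separated molecules; each structure is optimised at B3LYP-D3(BJ)/def2-SVP, and the harmonic frequencies are computed on it at the same level; the numbers compared are barriers at B3LYP-D3(BJ)/def2-SVP in the gas phase; no lower barrier is named where the two lie within 1.0 kcal/mol; zero-point-corrected means that the zero-point energy of the harmonic vibrations is added to the electronic energy.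

The bromo member's barrier stands at 12.3 kcal/mol and the 2-chlorophenyl member's at 10.8 kcal/mol in electronic energy; the gap is 1.5 kcal/mol, and the lower barrier is the 2-chlorophenyl member's.

The bromo member comes to a barrier of 13.1 kcal/mol in the zero-point-corrected energy, the 2-chlorophenyl member to one of 11.7 kcal/mol: the two lie 1.4 kcal/mol apart, and the 2-chlorophenyl member has the lower barrier.

With the change of the kind of energy the bromo member's barrier moves by +0.8 kcal/mol and the 2-chlorophenyl member's by +0.9 kcal/mol; the gap between the two, counted as the 2-chlorophenyl member's barrier less the bromo member's, changes from -1.5 kcal/mol to -1.4 kcal/mol, by 0.1 kcal/mol.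

With 100 pairs of 84 reactions of this class counted, barriers move by 1.2 kcal/mol in the median, gaps by 0.2 kcal/mol, each taken without its sign; in eight of ten pairs the gap moves by 0.3 kcal/mol at most; of the 46 pairs with a called gap in electronic energy the order is the same in the zero-point-corrected energy for 46, the other way round for none and too close to call for none; this pair is among those counted.

As for a further pair of this class, the estimate of the gap in the zero-point-corrected energy is the gap in electronic energy, to within 0.3 kcal/mol in eight cases of ten; a single barrier is another matter: its median move, 1.2 kcal/mol, is at least twice the gap's, 0.2 kcal/mol; how true the harmonic treatment is lies outside these numbers.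

With 0.1 kcal/mol, the move of this pair's gap lies within the allowance of 0.3 kcal/mol; the order of the two holds, with the 2-chlorophenyl member the lower in electronic energy as in the zero-point-corrected energy.

How often such an estimate holds was counted on some computed cases of the class; for further cases it may hold less often.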